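`O=[c:7]1[o:4][c:2](-c2ccccc2)[n:3][n:5]1-c1ccco1`

A: Take the ring as drawn. C2 carries a phenyl group, N5 carries a furan ring, and C7 is a carbonyl carbon with an oxygen outside the ring. O4 stands between C2 and C7, and N3 stands between C2 and N5.

B: That gives a five-membered ring with two substituents on opposite sides of N3. What is drawn for the step?

A: Here it is: `O=[c:7]1[o:4][c:2](-c2ccccc2)[n:3][n:5]1-c1ccco1>>O=[C:7]=[O:4].c1ccc([C:2]#[N+:3][N-:5]c2ccco2)cc1`

The step drawn here, read from left to right, is a loss of carbon dioxide from a 1,3,4-oxadiazol-2(3H)-one to a nitrile imine.

B: Which bonds must change, going by the drawing?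

A: C2-O4 breaks and N5-C7 breaks. C7-O4 rises to a double bond, and C7 departs with both of its oxygens. The other product keeps the phenyl group on C2 and the furan ring on N5. It is drawn with a triple bond between C2 and N3, a positive formal charge on N3 and a negative one on N5.

B: Where was the saddle point of this step located?

A: The saddle point and the minima on both sides were optimised at B3LYP-D3(BJ)/def2-SVP. Single points on those geometries then use M06-2X/6-311+G(d,p) and ωB97X-D/6-311+G(d,p).

B: Then two things are open. What does each single-point level do to the barrier, and how high is that barrier at each level?

A: Take the shifts in turn. For the energies, what follows is electronic energy at B3LYP-D3(BJ)/def2-SVP in the gas phase wherever nothing else is named, with each barrier counted from the reactant at its lowest located minimum.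

B: Start with M06-2X/6-311+G(d,p).

A: In electronic energy in the gas phase, the change from B3LYP-D3(BJ)/def2-SVP to M06-2X/6-311+G(d,p)//B3LYP-D3(BJ)/def2-SVP raises the barrier, counted from the reactant at its lowest located minimum, by 5.1 kcal/mol.

B: And ωB97X-D/6-311+G(d,p)?

A: In electronic energy in the gas phase, the change from B3LYP-D3(BJ)/def2-SVP to ωB97X-D/6-311+G(d,p)//B3LYP-D3(BJ)/def2-SVP raises the barrier, counted from the reactant at its lowest located minimum, by 4.5 kcal/mol.

B: Now the barriers themselves.

A: The barrier in electronic energy above the reactant at its lowest located minimum in the gas phase, always with the saddle point and the minima on both sides as optimised at B3LYP-D3(BJ)/def2-SVP, comes to 50.7 kcal/mol at B3LYP-D3(BJ)/def2-SVP, 55.8 kcal/mol at M06-2X/6-311+G(d,p) and 55.2 kcal/mol at ωB97X-D/6-311+G(d,p).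

B: What do the two sides of the step come to?

A: Taken from the geometry's own level, the step carries a reaction energy in electronic energy between the separate, relaxed molecules of the two sides at B3LYP-D3(BJ)/def2-SVP in the gas phase that comes to 39.2 kcal/mol. The first single point carries a reaction energy in electronic energy between the separate, relaxed molecules of the two sides at M06-2X/6-311+G(d,p)//B3LYP-D3(BJ)/def2-SVP in the gas phase that comes to 41.4 kcal/mol. The second carries a reaction energy in electronic energy between the separate, relaxed molecules of the two sides at ωB97X-D/6-311+G(d,p)//B3LYP-D3(BJ)/def2-SVP in the gas phase that comes to 40.2 kcal/mol.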